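The chloro member is drawn as `Cl[C:6]1=[CH:7][CH2:4][C:2](=[O:5])[CH2:8]1>>[O+:5]#[C-:2].Cl[C:6]([CH:7]=[CH2:4])=[CH2:8]`, the propyl member as `CCC[C:6]1=[CH:7][CH2:4][C:2](=[O:5])[CH2:8]1>>CCC[C:6]([CH:7]=[CH2:4])=[CH2:8].[C-:2]#[O+:5]`. Taken from left to right as drawn, the one reaction is a cheletropic loss of carbon monoxide from a cyclic ketone to a diene and so is the other.

The chloro member and the propyl member share one ring: on the left-hand side of each stands a five-membered ring of C2, C4, C7, C6 and C8, with O5 on C2 and a double bond C7-C6. On the right-hand side of each stand two molecules: carbon monoxide, made of C2 and O5, and an open-chain diene, made of C4, C7, C6 and C8. C4-C2 breaks and C8-C2 breaks. C4-C7 rises to a double bond, C6-C8 rises to a double bond, C7-C6 drops to a single bond, and C2-O5 rises to a triple bond. The one group that is changed is a chlorine atom in the chloro member and a propyl group in the propyl member. On each side it sits on C6, an atom at one end of C7-C6 and of C6-C8. C6 is bonded to C8, an end of C8-C2 on the left-hand side, and C2 and C4 lie further off.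

What is compared throughout is the reaction energy at B3LYP-D3(BJ)/def2-SVP in the gas phase; either member's reaction energy is a difference between the separate, relaxed molecules of the two sides: right-hand side less left-hand side; lower means more negative or less positive, and a lower member is named only where the two differ by more than 1.0 kcal/mol; neither kind of energy has structures of its own: structures and harmonic frequencies are those of B3LYP-D3(BJ)/def2-SVP; free energy is meant at 298.15 K, with each molecule as an ideal gas at 1 atm; one molecule ends as two in both reactions: translation and rotation are gained at the cost of vibration, a gain of entropy that the free energy counts and the electronic energy does not. In electronic energy, 28.3 kcal/mol is computed as the reaction energy of the chloro member, 30.3 kcal/mol as that of the propyl member; the chloro member's reaction energy is the lower of the two, by 2.0 kcal/mol. In free energy the reaction energy of the chloro member is 13.5 kcal/mol and that of the propyl member 16.1 kcal/mol: a difference of 2.6 kcal/mol, and the chloro member lies lower. On paper, the propyl member's reaction forwards and the chloro member's backwards add up to an exchange, whose energy is the propyl member's reaction energy less the chloro member's. From electronic energy to free energy, -14.8 kcal/mol is the shift of the chloro member's reaction energy and -14.2 kcal/mol that of the propyl member's; the difference was +2.0 kcal/mol and becomes +2.6 kcal/mol: a change of 0.6 kcal/mol. In this class, where 320 pairs of 264 reactions are counted, the median shift of a reaction energy is 14.8 kcal/mol in size, the median change of a difference 0.3 kcal/mol; eight in ten differences change by 0.7 kcal/mol or less; a lower member can be named in electronic energy in 192 pairs: in free energy the same member is lower in 163, the other in none, and the call is too close in 29; this pair is part of that count. In the case of one more pair from this class, the difference in free energy can be put equal to the one in electronic energy, a rule that is off by 0.7 kcal/mol or less eight times out of ten; the lower member stays the lower in 163 of 192 pairs that can be ranked; single reaction energies are shifted at least twice as much, 14.8 kcal/mol against 0.3 kcal/mol in the median; what is measured is the change of the kind of energy, not the error of the harmonic treatment. This pair: a change of 0.6 kcal/mol in the difference, within the 0.7 kcal/mol that covers eight pairs in ten; the chloro member stays the lower member, in electronic energy and in free energy.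

How often such an estimate holds was counted on some computed cases of the class; for further cases it may hold less often.

With the geometries unchanged, a better level, ωB97M-V/def2-TZVP, gives electronic reaction energies of +24.0 kcal/mol for the chloro member and +25.7 kcal/mol for the propyl member.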